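How much does the barrier of this step depend on the level of theory?

Good question, and the place to start is the structures, so look at what sits on and next to the reacting atoms in `C/[CH:6]=[CH:3]/[CH-:9][N+:8](c1cccc(F)c1)=[CH2:5]>>C[C@H:6]1[CH2:5][N:8](c2cccc(F)c2)[CH:9]=[CH:3]1`. On the left, N8 carries the formal positive charge and the fluorinated phenyl ring, and it is double-bonded to C5, a bare methylene end. C9, next to N8, carries one hydrogen and the formal negative charge. C9 is joined to C3, and C3 is double-bonded to C6, which carries the methyl group. The chain therefore runs C5, N8, C9, C3, C6, and its two ends are C5 and C6. The step drawn here, read from left to right, is a 1,5-electrocyclisation of a C-vinyl azomethine ylide.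

Now read the right-hand side. C5-C6 forms. N8-C5 drops to a single bond, C3-C6 drops to a single bond, and C9-C3 rises to a double bond. The product is a five-membered ring holding one nitrogen, with the methyl group on a ring carbon and the fluorinated phenyl ring on the nitrogen, and both formal charges are gone.

The saddle point and the minima on both sides were optimised at B3LYP-D3(BJ)/def2-SVP. The other two levels here are single points on those geometries. Two questions are open. How high is the barrier at each level? And what is the reaction energy at each?

The setting, unless another is named: electronic energy, B3LYP-D3(BJ)/def2-SVP, the gas phase, with a barrier measured from the reactant at its lowest located minimum. Let us take the shifts before the values. Begin with the change of basis set alone: with B3LYP-D3(BJ)/def2-SVP as the reference, B3LYP-D3(BJ)/6-31G(d)//B3LYP-D3(BJ)/def2-SVP moves the barrier, counted from the reactant at its lowest located minimum, by no more than 0.4 kcal/mol, in electronic energy in the gas phase: the two values count as about the same. Then change functional and basis set at once: with B3LYP-D3(BJ)/def2-SVP as the reference, ωB97X-D/def2-TZVP//B3LYP-D3(BJ)/def2-SVP moves the barrier, counted from the reactant at its lowest located minimum, by no more than 0.3 kcal/mol, in electronic energy in the gas phase: the two values count as about the same.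

Now for the barriers themselves. With the saddle point and the minima on both sides kept as optimised at B3LYP-D3(BJ)/def2-SVP, the barrier in electronic energy above the reactant at its lowest located minimum in the gas phase comes to 8.9 kcal/mol at B3LYP-D3(BJ)/def2-SVP, 8.5 kcal/mol at B3LYP-D3(BJ)/6-31G(d) and 8.6 kcal/mol at ωB97X-D/def2-TZVP.

What about the energy between the two minima? The calculation assigns the step a reaction energy of -42.8 kcal/mol at B3LYP-D3(BJ)/def2-SVP in the gas phase, in electronic energy, between the reactant and the product, each at its lowest located minimum. Beside it stands a reaction energy of -43.2 kcal/mol at B3LYP-D3(BJ)/6-31G(d)//B3LYP-D3(BJ)/def2-SVP in the gas phase, in electronic energy, between the reactant and the product, each at its lowest located minimum. The last of the three values is a reaction energy of -48.7 kcal/mol at ωB97X-D/def2-TZVP//B3LYP-D3(BJ)/def2-SVP in the gas phase, in electronic energy, between the reactant and the product, each at its lowest located minimum.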